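Look at the drawings before you think about any energy. `C=CC=C` is butadiene, a chain of four carbons, and its labelled form is `[CH2:7]=[CH:9][CH:4]=[CH2:1]`. What sits on its two ends, C7 and C1? Hydrogen and nothing else, and the same goes for the inner carbons C9 and C4. The partner is `C=CC(=O)OCC#N`, with the labelled form `N#CCOC(=O)[CH:5]=[CH2:2]`. Here C2 is a bare methylene end, while C5 carries the ester group. How far away is the cyano group? Walk along the chain from C5: you pass the carbonyl carbon, the ester oxygen and a methylene carbon, and only then do you reach it. The cyano group therefore sits on the alkoxy side, away from the reacting carbons.

Which bonds have to change? Written out with labels, the reaction is `[CH2:7]=[CH:9][CH:4]=[CH2:1].N#CCOC(=O)[CH:5]=[CH2:2]>>N#CCOC(=O)[C@@H:5]1[CH2:1][CH:4]=[CH:9][CH2:7][CH2:2]1`. C7-C2 forms and C1-C5 forms, and these two new bonds close a six-membered ring. C2-C5 drops to a single bond, as do C7-C9 and C4-C1, and C9-C4 rises to a double bond.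

So where is the fork? Both paths start from the same two molecules and make the same bonds, which means they differ by name: exo and endo. The exo path leads to `N#CCOC(=O)[C@@H:5]1[CH2:1][CH:4]=[CH:9][CH2:7][CH2:2]1` and the endo path to `N#CCOC(=O)[C@H:5]1[CH2:1][CH:4]=[CH:9][CH2:7][CH2:2]1`, but the stereo mark at C5 is arbitrary: these two drawings are mirror images, and each path gives both enantiomers. On both paths the reacting atoms form a ring of six atoms at the transition state, with the diene s-cis.

What would you guess from the drawings alone? The forecaster reasoned that any gap between the two paths would have to come from the ester carbonyl and the pi system of the diene. It reasoned that an ester carbonyl would offer a weak contact of this kind because its carbon also had an alkoxy substituent competing for its orbital. The forecaster expected that the two barriers would come out about the same. It expected a definite figure for the gap that would fall inside that band. For the energies, unless something else is named, an energy here is an electronic energy at ωB97M-V/def2-TZVP on geometries from B3LYP-D3(BJ)/def2-SVP in the gas phase, and a barrier is counted from the separated molecules. The blind forecast that the two barriers would come out about the same does not hold: the barrier in electronic energy above the separated molecules at ωB97M-V/def2-TZVP//B3LYP-D3(BJ)/def2-SVP in the gas phase on the exo path, 15.8 kcal/mol, is higher than that on the endo path, 14.3 kcal/mol. As for the size of the gap, the blind forecast of 0.6 kcal/mol for the gap between the two barriers in electronic energy above the separated molecules at ωB97M-V/def2-TZVP//B3LYP-D3(BJ)/def2-SVP in the gas phase came out 0.9 kcal/mol too small.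

Now follow each path to its transition state, and watch the two new bonds. Take the exo path. C1-C5 at the exo transition state, 2.49 Å, is longer than C7-C2, 2.09 Å. Now turn to the endo path, with the same pair of bonds. C7-C2 at the endo transition state, 2.08 Å, is shorter than C1-C5, 2.49 Å.

You have both saddle points and both barriers from the common zero, so what is the verdict? The endo path is favoured over the exo path, of the paths computed. In numbers, the barrier in electronic energy above the separated molecules at ωB97M-V/def2-TZVP//B3LYP-D3(BJ)/def2-SVP in the gas phase of the exo path lies 1.5 kcal/mol above that of the endo path.

What can you say about the two transition states themselves? Begin with the progress of each new bond. By bond order is meant the Wiberg bond order in the IAO basis, at B3LYP-D3(BJ)/def2-SVP. At the exo transition state, C1-C5 is less advanced than C7-C2, and at the endo transition state, C1-C5 is less advanced than C7-C2. Where on the path do the saddle points lie? The transition state is early in both paths. Set the two geometries side by side and the two paths are about the same in the C7-C2 distance, the C1-C5 distance, the share of its change in bond order that C7-C2 has made and the share of its change in bond order that C1-C5 has made, all at the transition state.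

And what of the whole reaction, from the separate molecules to the ring? The reaction energy in electronic energy between the separate, relaxed molecules of the two sides at ωB97M-V/def2-TZVP//B3LYP-D3(BJ)/def2-SVP in the gas phase on the endo path, -47.2 kcal/mol, and that on the exo path, -47.2 kcal/mol, are about the same.

One last pair of numbers comes from the method that made the geometries. Hold it beside the gap you have just seen: the barrier in electronic energy above the separated molecules at B3LYP-D3(BJ)/def2-SVP in the gas phase on the exo path, 9.0 kcal/mol, is higher than that on the endo path, 7.3 kcal/mol.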